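Let us read this step straight from its structures, and I want you to look at the groups on the reacting atoms: `[BH3-:3][NH3+:9].COC(=O)CC[C:7](C)=[O:8]>>[BH2:3][NH2:9].COC(=O)CC[C@H:7](C)[OH:8]`. The step drawn here, read from left to right, is a transfer of two hydrogens from an amine borane to a carbonyl group.

Take the boron partner, `[BH3-:3][NH3+:9]`. What do you see? A boron atom, B3, joined to a nitrogen atom, N9, with hydrogens as the only other substituents. B3 carries three hydrogens, among them H3, and a formal negative charge. N9 carries three hydrogens, among them H9, and a formal positive charge. So the two hydrogens that travel start on neighbouring atoms.

Now the other partner, `COC(=O)CC[C:7](C)=[O:8]`. Where is its reacting group? C7 is a carbonyl carbon, double-bonded to O8. On one side C7 carries a methyl group. On the other side it carries a chain of two methylene groups, and that chain ends in a methyl ester. The ester group has a carbonyl of its own, but none of its bonds changes in this step.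

Which bonds change, then? Two form and two break. H3 leaves B3 and lands on C7: B3-H3 breaks and H3-C7 forms. H9 leaves N9 and lands on O8: H9-N9 breaks and H9-O8 forms. C7-O8 drops to a single bond.

What is new in the products? In the alcohol `COC(=O)CC[C@H:7](C)[OH:8]`, C7 now bears the former H3 and is drawn with one defined configuration, and O8 bears the former H9. Beside it stands `[BH2:3][NH2:9]`, in which B3 and N9 remain joined, each with two hydrogens and neither with a formal charge.

Counted from the complex of the two partners: electronic energies, gas phase, geometries from B3LYP-D3(BJ)/def2-SVP throughout. At B3LYP-D3(BJ)/def2-SVP the saddle point lies 2.8 kcal/mol below the separated molecules and above the complex to which they first bind, 18.0 kcal/mol below them: the barriers here count from that complex. Keep basis-set superposition in mind: with a double-zeta basis, partners that sit close use each other's basis functions, so the complex and the saddle point both come out a few kcal/mol too low relative to the separated molecules. 15.2 kcal/mol at B3LYP-D3(BJ)/def2-SVP, 18.7 kcal/mol at ωB97M-V/def2-TZVP: this step's barrier moves by +3.5 kcal/mol between the two. For that change the class's median is +3.4 kcal/mol over 155 steps computed alike; eight of ten lie between +2.4 kcal/mol and +4.3 kcal/mol; this step lies inside that span. For a next step of this class computed alike: add the class's median to the barrier at B3LYP-D3(BJ)/def2-SVP and allow for 1.0 kcal/mol: in eight of ten or more of these steps the sum lay that near the barrier at ωB97M-V/def2-TZVP. On this step itself 15.2 kcal/mol with the median added gives 18.6 kcal/mol, 0.1 kcal/mol from the 18.7 kcal/mol at ωB97M-V/def2-TZVP: within that allowance; without the median added the miss is 3.5 kcal/mol; this step is one of the 155 steps counted.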